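`Fc1c(F)c(F)c([C:8]#[CH:2])c(F)c1F.C[B:7](C)[Cl:1]`

Notes for later. C8-B7 and C2-Cl1 have to be made and B7-Cl1 has to be broken, all in `Fc1c(F)c(F)c([C:8]#[CH:2])c(F)c1F.C[B:7](C)[Cl:1]>>C[B:7](C)/[C:8](c1c(F)c(F)c(F)c(F)c1F)=[CH:2]\[Cl:1]`. As drawn, from left to right, this step is a haloboration of an alkyne, boron and the halogen adding to one side over four centres.

Now read the partners. The alkyne `[CH:2]#[C:8]c1c(F)c(F)c(F)c(F)c1F` has C2 as its terminal carbon, carrying its hydrogen, and C8 as the inner carbon, joined to a benzene ring that bears five fluorine atoms. The other partner, `C[B:7](C)[Cl:1]`, has B7 bonded to two methyl groups and to Cl1, three substituents on boron. In the drawn product `C[B:7](C)/[C:8](=[CH:2]\[Cl:1])c1c(F)c(F)c(F)c(F)c1F`, B7 stands on C8, next to the ring, and Cl1 stands on C2, which keeps its hydrogen. C8-C2 is drawn triple on the left and double on the right. The drawing puts B7 and Cl1 on the same side of C8-C2. So Cl1 changes partner, from B7 to C2. Four atoms carry every drawn change: B7, Cl1, C2 and C8. The two methyl groups, the ring and its fluorines, and the hydrogen on C2 keep their bonds in the drawing. What stays open is how high the climb is, where the transition state lies and how the bonds move against each other.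

Conventions for everything below: unless something else is named, barriers are counted from the complex of the two partners and given in electronic energy, in the gas phase, at B3LYP-D3(BJ)/def2-SVP. Also, by bond order is meant the Wiberg bond order in the IAO basis.

With an eye on C8-B7, C2-Cl1 and B7-Cl1, at 25% of the stretch of the path in which the bonds change, the electronic energy at B3LYP-D3(BJ)/def2-SVP in the gas phase is 22.1 kcal/mol above the complex of the two partners, with C8-B7 at 2.02 Å (bond order 0.28), C2-Cl1 at 2.54 Å (0.07), B7-Cl1 at 1.90 Å (0.88).

How high is the climb along this path? The calculation gives a barrier of 26.6 kcal/mol at B3LYP-D3(BJ)/def2-SVP in the gas phase, in electronic energy, above the complex of the two partners, beside a barrier of 27.0 kcal/mol at ωB97M-V/def2-TZVP//B3LYP-D3(BJ)/def2-SVP in the gas phase, in electronic energy, above the complex of the two partners.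

Where does the transition state lie? The transition state is reached at 39% of the stretch of the path in which the bonds change.

And how far have the three bonds gone at that point? At the transition state the three forming and breaking bonds stand, on average, at 43% of their change in bond order; under 40% counts as early and over 60% as late, so it is central; the per cent of the stretch measures something else, the place on the way.

Of the two new bonds, C8-B7 and C2-Cl1, which has come further at the transition state? At the transition state, C2-Cl1 is less advanced than C8-B7.

Do B7-Cl1 and C2-Cl1 change together or one after the other? Along the path B7-Cl1 and C2-Cl1 change together. The path has a single stage.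

Then look at Cl1 and its two neighbours, B7 and C2, with C8-B7 beside them: at 99% of the stretch of the path in which the bonds change, the electronic energy at B3LYP-D3(BJ)/def2-SVP in the gas phase is 0.4 kcal/mol below the complex of the two partners, with C8-B7 at 1.59 Å (bond order 0.90), C2-Cl1 at 1.78 Å (1.00), B7-Cl1 at 2.67 Å (0.13).

The path goes on beyond the point at 99% of that stretch: the energy there is still 8.9 kcal/mol above the minimum at the product end of the path. The step comes out with a reaction energy of -9.3 kcal/mol at B3LYP-D3(BJ)/def2-SVP in the gas phase, in electronic energy, between the minima at the two ends of the path.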